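The step is drawn as `C[C:1](=[CH2:9])[C:2](F)=[CH2:3].c1cncc(C[CH:7]=[O:4])c1>>C[C:1]1=[C:2](F)[CH2:3][O:4][C@@H:7](Cc2cccnc2)[CH2:9]1`. In the first partner, C1 carries a methyl group and C2 carries a fluorine atom, while C9 and C3 are the two methylene ends. In the second partner, the aldehyde carbon C7 is bonded to the carbonyl oxygen O4 and to a methylene group that links it to the pyridine ring. C9-C7 and C3-O4 are the new bonds. C1-C2 rises to a double bond, while C1-C9, C2-C3 and C7-O4 drop to single bonds, and the product holds a ring of six atoms with O4 as its one heteroatom. The step drawn here, read from left to right, is a hetero-Diels-Alder reaction of a diene with a heterodienophile. The path followed here is the exo one.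

The forecaster reasoned that an uncatalysed aldehyde and a diene without strongly activating groups would be a sluggish pairing. The forecaster thought that an aliphatic aldehyde would be a weak electrophile. The forecaster assumed that the diene would also pay for adopting the s-cis arrangement. The methyl and fluorine groups should make that arrangement a little less comfortable. The pyridine ring was thought to be a remote spectator. The forecaster reasoned that trading one carbon-carbon pi bond and one carbon-oxygen pi bond for two sigma bonds would release energy. It reasoned that the strong carbonyl pi bond would make the release smaller than for an all-carbon pairing.

How high is the saddle point? Here the level is ωB97M-V/def2-TZVP//B3LYP-D3(BJ)/def2-SVP in the gas phase, energies are told in electronic energy and a barrier is measured from the separated molecules, save where something else is named. The calculation arrives at a barrier that comes to 26.0 kcal/mol in electronic energy above the separated molecules at ωB97M-V/def2-TZVP//B3LYP-D3(BJ)/def2-SVP in the gas phase. As to the height of this climb, the blind forecast of 28.0 kcal/mol for the barrier in electronic energy above the separated molecules at ωB97M-V/def2-TZVP//B3LYP-D3(BJ)/def2-SVP in the gas phase proved 2.0 kcal/mol too high, which counts as a hit. With zero-point energy the step shows a barrier that comes to 27.7 kcal/mol in electronic energy with zero-point energy above the separated molecules at ωB97M-V/def2-TZVP//B3LYP-D3(BJ)/def2-SVP in the gas phase. Enthalpy brings a barrier that comes to 27.0 kcal/mol in enthalpy above the separated molecules at ωB97M-V/def2-TZVP//B3LYP-D3(BJ)/def2-SVP in the gas phase.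

The quantity that enters the rate constant of a step is the difference between the saddle point and the starting state at a given temperature. For this saddle point the calculation arrives at a barrier that comes to 40.9 kcal/mol in free energy (harmonic, 1 atm) above the separated molecules at ωB97M-V/def2-TZVP//B3LYP-D3(BJ)/def2-SVP in the gas phase. Treating the low modes after Grimme brings a barrier that comes to 41.7 kcal/mol in free energy (low modes after Grimme, 1 atm) above the separated molecules at ωB97M-V/def2-TZVP//B3LYP-D3(BJ)/def2-SVP in the gas phase. A change of standard state brings a barrier that comes to 39.0 kcal/mol in free energy (harmonic, 1 M) above the separated molecules at ωB97M-V/def2-TZVP//B3LYP-D3(BJ)/def2-SVP in the gas phase. With the Grimme treatment of the low modes, the same change of standard state brings a barrier that comes to 39.8 kcal/mol in free energy (low modes after Grimme, 1 M) above the separated molecules at ωB97M-V/def2-TZVP//B3LYP-D3(BJ)/def2-SVP in the gas phase.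

The count can also start from the complex that the two partners form. This zero gives a barrier that comes to 29.0 kcal/mol in electronic energy above the complex of the two partners at ωB97M-V/def2-TZVP//B3LYP-D3(BJ)/def2-SVP in the gas phase. In the Grimme treatment, the same complex gives a barrier that comes to 31.7 kcal/mol in free energy (low modes after Grimme, 1 atm) above the complex of the two partners at ωB97M-V/def2-TZVP//B3LYP-D3(BJ)/def2-SVP in the gas phase. Counted from the complex of the two partners the barrier in electronic energy at B3LYP-D3(BJ)/def2-SVP in the gas phase is 4.8 kcal/mol higher than counted from the separated molecules. One caution: in a basis of this size each partner borrows the other's basis functions once the two are close, which lowers the complex and the transition state by a few kcal/mol against the separated molecules (basis-set superposition).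

Where does the step lead? The path has a reaction energy of -25.2 kcal/mol in electronic energy between the minima at the two ends of the path at ωB97M-V/def2-TZVP//B3LYP-D3(BJ)/def2-SVP in the gas phase. It also has a reaction energy of -23.6 kcal/mol in electronic energy between the minima at the two ends of the path at B3LYP-D3(BJ)/def2-SVP in the gas phase. The two sides have a reaction energy of -28.2 kcal/mol in electronic energy between the separate, relaxed molecules of the two sides at ωB97M-V/def2-TZVP//B3LYP-D3(BJ)/def2-SVP in the gas phase. The blind forecast of -18.0 kcal/mol for the reaction energy in electronic energy between the separate, relaxed molecules of the two sides at ωB97M-V/def2-TZVP//B3LYP-D3(BJ)/def2-SVP in the gas phase proved 10.2 kcal/mol too high.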